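Let us start with what stands on the board. One partner is `[H]/[N:5]=[CH:2]/C`, an imine whose carbon C2 carries a methyl group and a hydrogen, while its nitrogen N5 carries one hydrogen. The other partner is `[H]/N=C\[CH:7]=O`: here C7 is a formyl carbon, doubly bonded to oxygen, bearing H7, and attached on its remaining side to an imine carbon. The product is `[H]/N=C\[C:7](=O)[NH:5][CH2:2]C`, with N5 now sitting between C7 and an ethyl group.

Reading from left to right, we can list the changes. N5-C7 forms, and so does C2-H7. C7-H7 breaks. C2-N5 drops to a single bond. At the saddle point the reacting atoms H7, C2, N5 and C7 form a ring of four atoms.

The saddle point and the minima on both sides of it were optimised at B3LYP-D3(BJ)/def2-SVP, and every other level we discuss is a single point on those structures. That leaves us two things to ask. What does leaving out the dispersion term do to the barrier of this step, and what does the second level do to it? And how high is the barrier at each of these levels?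

We need a convention for the energies: what follows is electronic energy at B3LYP-D3(BJ)/def2-SVP in the gas phase wherever nothing else is named, with each barrier counted from the separated molecules.

We take the shifts to begin with, and here the calculation finds that at B3LYP-D3(BJ)/def2-SVP, in electronic energy, the D3(BJ) dispersion term lowers the barrier, counted from the separated molecules, by 5.0 kcal/mol. For the remaining level, set against B3LYP-D3(BJ)/def2-SVP, ωB97M-V/def2-TZVP//B3LYP-D3(BJ)/def2-SVP raises the barrier, counted from the separated molecules, by 3.3 kcal/mol, both in electronic energy in the gas phase.

Now we write the barriers themselves next to the four-membered ring: keeping the structures of the saddle point and of the minima on both sides as B3LYP-D3(BJ)/def2-SVP gave them, the barrier in electronic energy above the separated molecules in the gas phase is 46.6 kcal/mol at B3LYP-D3(BJ)/def2-SVP, 51.6 kcal/mol at B3LYP/def2-SVP and 49.9 kcal/mol at ωB97M-V/def2-TZVP.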